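`C[C:8](C)=[S+:7][O-:3].CC(=O)c1ccc([C:6]#[CH:1])cc1`

The ring of atoms in which the bonds change has five members at the saddle point, C8, S7, O3, C6 and C1, in this reaction: `C[C:8](C)=[S+:7][O-:3].CC(=O)c1ccc([C:6]#[CH:1])cc1>>CC(=O)c1ccc([C:6]2=[CH:1][C:8](C)(C)[S:7][O:3]2)cc1`. On the left, C8 carries two methyl groups and a double bond to S7, S7 carries the positive charge, and O3 on S7 carries the negative one. The other partner is a terminal alkyne: C1 bears the hydrogen, and C6 is joined to a benzene ring with an acetyl group para to it. Reading across to the product, C8-C1 forms and O3-C6 forms. C8-S7 drops to a single bond, and the triple bond C1-C6 becomes a double bond. The step drawn here, read from left to right, is a 1,3-dipolar cycloaddition of a sulfine (a thiocarbonyl oxide) to an alkyne.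

The saddle point and the minima on both sides were optimised at B3LYP-D3(BJ)/def2-SVP, and every other level here is a single point on those geometries. How high is the barrier at the level of the optimisation, how much energy does the step release, and how far do those two numbers differ from level to level?

Energies are given in electronic energy at B3LYP-D3(BJ)/def2-SVP in the gas phase, unless something else is named, and a barrier is counted from the separated molecules. The starting point is a barrier in electronic energy above the separated molecules at B3LYP-D3(BJ)/def2-SVP in the gas phase that comes to 12.6 kcal/mol. Beside it stands a reaction energy of -60.1 kcal/mol in electronic energy between the separate, relaxed molecules of the two sides at B3LYP-D3(BJ)/def2-SVP in the gas phase.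

What comes out of B3LYP/def2-SVP? The calculation gives a barrier in electronic energy above the separated molecules at B3LYP/def2-SVP//B3LYP-D3(BJ)/def2-SVP in the gas phase that comes to 20.7 kcal/mol. With it goes a reaction energy of -52.9 kcal/mol in electronic energy between the separate, relaxed molecules of the two sides at B3LYP/def2-SVP//B3LYP-D3(BJ)/def2-SVP in the gas phase. In electronic energy in the gas phase, the change from B3LYP-D3(BJ)/def2-SVP to B3LYP/def2-SVP//B3LYP-D3(BJ)/def2-SVP raises the barrier, counted from the separated molecules, by 8.1 kcal/mol.

The next two names keep the same basis set. The first of them yields a barrier in electronic energy above the separated molecules at PBE0-D3(BJ)/def2-SVP//B3LYP-D3(BJ)/def2-SVP in the gas phase that comes to 12.3 kcal/mol. Its figure for the whole step is a reaction energy of -67.0 kcal/mol in electronic energy between the separate, relaxed molecules of the two sides at PBE0-D3(BJ)/def2-SVP//B3LYP-D3(BJ)/def2-SVP in the gas phase. In electronic energy in the gas phase, the change from B3LYP-D3(BJ)/def2-SVP to PBE0-D3(BJ)/def2-SVP//B3LYP-D3(BJ)/def2-SVP moves the barrier, counted from the separated molecules, by 0.3 kcal/mol, which counts as about the same. The second yields a barrier in electronic energy above the separated molecules at ωB97X-D/def2-SVP//B3LYP-D3(BJ)/def2-SVP in the gas phase that comes to 18.6 kcal/mol. For the whole step it has a reaction energy of -64.5 kcal/mol in electronic energy between the separate, relaxed molecules of the two sides at ωB97X-D/def2-SVP//B3LYP-D3(BJ)/def2-SVP in the gas phase. In electronic energy in the gas phase, the change from B3LYP-D3(BJ)/def2-SVP to ωB97X-D/def2-SVP//B3LYP-D3(BJ)/def2-SVP raises the barrier, counted from the separated molecules, by 6.0 kcal/mol.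

What about a different basis set? The two remaining names share one. The first single point comes to a barrier in electronic energy above the separated molecules at M06-2X/def2-TZVP//B3LYP-D3(BJ)/def2-SVP in the gas phase that comes to 23.5 kcal/mol. Alongside it sits a reaction energy of -48.0 kcal/mol in electronic energy between the separate, relaxed molecules of the two sides at M06-2X/def2-TZVP//B3LYP-D3(BJ)/def2-SVP in the gas phase. In electronic energy in the gas phase, the change from B3LYP-D3(BJ)/def2-SVP to M06-2X/def2-TZVP//B3LYP-D3(BJ)/def2-SVP raises the barrier, counted from the separated molecules, by 10.9 kcal/mol. The second single point comes to a barrier in electronic energy above the separated molecules at ωB97M-V/def2-TZVP//B3LYP-D3(BJ)/def2-SVP in the gas phase that comes to 23.4 kcal/mol. Its partner is a reaction energy of -48.9 kcal/mol in electronic energy between the separate, relaxed molecules of the two sides at ωB97M-V/def2-TZVP//B3LYP-D3(BJ)/def2-SVP in the gas phase. In electronic energy in the gas phase, the change from B3LYP-D3(BJ)/def2-SVP to ωB97M-V/def2-TZVP//B3LYP-D3(BJ)/def2-SVP raises the barrier, counted from the separated molecules, by 10.8 kcal/mol.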